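Which carbon of a terminal alkyne ends up bonded to the carbonyl carbon of a ketene? This case pairs the ketene `O=[C:5]=[C:2](Cl)Cl` with the alkyne `CC(=O)N(C)C[C:6]#[CH:9]`. In the ketene, C5 is the carbonyl carbon and C2 bears both chlorines. In the alkyne, C6 bears the methylene group joined to the amide nitrogen, and C9 bears a hydrogen.

The reacting carbons C2 and C5 each need a partner among C6 and C9, and the drawing allows two pairings. The unsubstituted carbon to carbonyl carbon path is drawn as `O=[C:5]=[C:2](Cl)Cl.CC(=O)N(C)C[C:6]#[CH:9]>>CC(=O)N(C)C[C:6]1=[CH:9][C:5](=O)[C:2]1(Cl)Cl`; C5-C9 and C2-C6 form, and the product is `CC(=O)N(C)CC1=CC(=O)C1(Cl)Cl`. The substituted carbon to carbonyl carbon path is drawn as `O=[C:5]=[C:2](Cl)Cl.CC(=O)N(C)C[C:6]#[CH:9]>>CC(=O)N(C)C[C:6]1=[CH:9][C:2](Cl)(Cl)[C:5]1=O`; C5-C6 and C2-C9 form, and the product is `CC(=O)N(C)CC1=CC(Cl)(Cl)C1=O`. The two products are isomers, each holding a four-membered ring with a ketone carbonyl, a carbon bearing two chlorines and one carbon-carbon double bond. They differ in the neighbours of the carbonyl carbon: in the first product it is bonded to the ring carbon bearing hydrogen, in the second to the ring carbon bearing the side chain.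

The paths also have much in common. On both, C2-C5 drops to a single bond, and C6-C9, drawn triple in the alkyne, is drawn double in the product. The amide group and the chlorines keep their bonds as drawn. Three matters stay open. How far has each new bond come at each transition state? How high is each barrier above the separated molecules? And what sets the two transition states apart?

By bond order is meant the Wiberg bond order in the IAO basis, by charge the IAO charge, at B3LYP-D3(BJ)/def2-SVP. Consider the new bonds at each transition state. C5-C9 has covered 42% of the way to its product bond order at the transition state of the unsubstituted carbon to carbonyl carbon path, and C2-C6 has covered 7% of the way to its product bond order. On the rival pairing, C5-C6 has covered 67% of the way to its product bond order at the transition state of the substituted carbon to carbonyl carbon path, and C2-C9 has covered 21% of the way to its product bond order.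

Now the energies. What follows is electronic energy at ωB97M-V/def2-TZVP on geometries from B3LYP-D3(BJ)/def2-SVP in the gas phase, with each barrier counted from the separated molecules, wherever nothing else is named. In the calculation, from the substituted carbon to carbonyl carbon path to the unsubstituted carbon to carbonyl carbon path the barrier in electronic energy above the separated molecules at ωB97M-V/def2-TZVP//B3LYP-D3(BJ)/def2-SVP in the gas phase goes down by 5.7 kcal/mol, from 17.3 kcal/mol to 11.6 kcal/mol. The unsubstituted carbon to carbonyl carbon path is favoured over the substituted carbon to carbonyl carbon path, of the paths computed. The two products come next: the reaction energy in electronic energy between the separate, relaxed molecules of the two sides at ωB97M-V/def2-TZVP//B3LYP-D3(BJ)/def2-SVP in the gas phase on the substituted carbon to carbonyl carbon path, -57.3 kcal/mol, is higher than that on the unsubstituted carbon to carbonyl carbon path, -58.7 kcal/mol. The calculation also finds that the barrier in electronic energy above the separated molecules at B3LYP-D3(BJ)/def2-SVP in the gas phase on the substituted carbon to carbonyl carbon path, 8.2 kcal/mol, is higher than that on the unsubstituted carbon to carbonyl carbon path, 5.5 kcal/mol.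

What sets the two transition states apart? Bond by bond, at the transition state of the unsubstituted carbon to carbonyl carbon path, C2-C6 is less advanced than C5-C9, and at the transition state of the substituted carbon to carbonyl carbon path, C2-C9 is less advanced than C5-C6. As for position, the transition state of the unsubstituted carbon to carbonyl carbon path is early, and the transition state of the substituted carbon to carbonyl carbon path is central.

The charges on the reacting carbons offer a further contrast. For the carbonyl carbon, the charge on C5 at the transition state of the substituted carbon to carbonyl carbon path, 0.30 e, and that at the transition state of the unsubstituted carbon to carbonyl carbon path, 0.32 e, are about the same. At the alkyne carbons, the calculation has a charge of -0.17 e on C9 at the transition state of the unsubstituted carbon to carbonyl carbon path beside a charge of 0.11 e on C6. On the rival pairing, the same atoms show a charge of 0.01 e on C6 at the transition state of the substituted carbon to carbonyl carbon path and a charge of -0.07 e on C9. For the carbon bearing the chlorines, the charge on C2 at the transition state of the unsubstituted carbon to carbonyl carbon path, -0.22 e, is more negative than that at the transition state of the substituted carbon to carbonyl carbon path, -0.18 e. Does the charge on C2 at the transition state go along with the barrier here? In this pair the lower barrier in electronic energy above the separated molecules at ωB97M-V/def2-TZVP//B3LYP-D3(BJ)/def2-SVP in the gas phase goes with the more negative charge on C2 at the transition state.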